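Which bonds have to be made and broken, and between which labelled atoms, in `C[C:5]#[N+:3][C-:7](c1ccc(C#N)cc1)[CH:6]=[CH2:9]>>C[C:5]1=[N:3][C:7](c2ccc(C#N)cc2)=[CH:6][CH2:9]1`?

The step drawn here, read from left to right, is a 1,5-electrocyclisation of a C-vinyl nitrile ylide.

One bond has to be made: C5-C9, between two atoms that share no bond in the reactant. No pair of bonded atoms comes apart. The other three changes are changes of bond order, at C5-N3, C7-C6 and C6-C9.

The reactant is an open chain that runs C5, N3, C7, C6, C9, and the two ends of this chain are the atoms that have to join. C5 bears a methyl group and is drawn with a triple bond to N3, which carries a formal positive charge. C7 carries a formal negative charge; it bears a para-cyanophenyl group and is joined by single bonds to N3 and to C6. C6 carries one hydrogen and is drawn with a double bond to C9, the methylene end of the vinyl group. The methyl group and the para-cyanophenyl group have no bond that changes.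

The new C5-C9 bond closes a five-membered ring of C5, N3, C7, C6 and C9, and the product carries no formal charges. In that ring, C5-N3 is drawn double, C7-C6 rises to a double bond and C6-C9 drops to a single bond. C5 keeps its methyl group, C7 keeps its para-cyanophenyl group, C6 keeps its hydrogen, and C9 is the methylene carbon of the ring.

Both barriers are electronic energies in the gas phase, counted from the reactant at its lowest located minimum, on geometries from B3LYP-D3(BJ)/def2-SVP.

The barrier of this step: 11.6 kcal/mol at B3LYP-D3(BJ)/def2-SVP; 10.9 kcal/mol at B3LYP-D3(BJ)/def2-TZVP; the move, -0.7 kcal/mol.

Over 66 steps of the class, computed alike, that change has a median of -0.7 kcal/mol; its middle eight tenths run from -1.2 kcal/mol to -0.5 kcal/mol: this step lies inside that span.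

What to allow for on a next step of this class computed alike: 0.5 kcal/mol around the barrier at B3LYP-D3(BJ)/def2-SVP with the class's median added, as in eight of ten or more of these steps.

For this step too the sum came within the allowance: 10.9 kcal/mol, 0.0 kcal/mol from its barrier at B3LYP-D3(BJ)/def2-TZVP; with nothing added the two barriers lie 0.7 kcal/mol apart; this step is one of the 66 steps counted.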